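What could the forecaster see, and what not? It had the two drawn structures, the reactant `C/[C:5]([N:7](C)[CH3:9])=[NH+:2]/[N-:4]N` and the product `C/[C:5](=[N:7]\C)[NH:2][N:4](N)[CH3:9]`, and it was told which bonds change. It had no energy, no length and no bond order from any calculation. Anyone can read the rest off the drawings. The methyl carbon C9 sits on N7 in the reactant and on N4 in the product. The bond C9-N7 breaks and the bond C9-N4 forms. As drawn, N2 bears a formal positive charge and N4 a formal negative one, while the product carries no formal charge at all. The chain from N7 through C5 and N2 to N4 ties the nitrogen that gives up the methyl group to the nitrogen that takes it.

From these drawings the forecaster reasoned toward a barrier. It thought that cancelling the separated charges without any surrounding medium should release much energy. The forecaster argued that the connecting chain would keep the three atoms N4, C9 and N7 from lining up, and that a bent methyl transfer should pay for this. It expected the pull of the reaction energy to keep that cost below what a thermoneutral bent methyl shift would ask. For the geometry, the forecaster reasoned that the energy release should push the saddle point toward the reactant side. It therefore expected the bond to N7 to be stretched only slightly, and it expected the bond to N4 to be long still. The forecaster pictured a strongly basic N4 attacking with electrostatic help, so that bond making would not have come a long way at the saddle. Its guess for the look of the transition state was early.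

What has to be known before any of this can be weighed? To begin with, whether the transfer is a single event or passes through something in between: the path runs in one stage. Next, where the methyl carbon stands at the saddle point. The starting value is a C9-N7 distance of 1.46 Å at the reactant end of the path, and the bond that will replace it ends as a C9-N4 distance of 1.45 Å at the product end of the path. Between these two ends, the optimised saddle point has a C9-N4 distance of 2.20 Å at the transition state. The forecast of 2.20 Å for C9-N4 came out exactly right, which counts as a hit. For the other nitrogen, the same structure shows a C9-N7 distance of 2.06 Å. On this departing bond, the forecast of 1.85 Å for C9-N7 came out 0.21 Å too short.

Lengths alone do not tell how much bonding is left or made. A convention is needed for that: bond orders are Wiberg bond orders in the IAO basis and charges are IAO charges, at B3LYP-D3(BJ)/def2-SVP. With it, the methyl carbon keeps a C9-N7 bond order of 0.45 at the transition state and has a C9-N4 bond order of 0.44. Expressed as progress, C9-N7 has made 56% of its change in bond order, and C9-N4 has made 42% of its change in bond order. The amidine frame is caught at a C5-N7 bond order of 1.49 and an N2-C5 bond order of 1.26. How do these shares combine? In the calculation, on average the two forming and breaking bonds stand at 49% of their change in bond order. As to the place of the saddle on the path, the blind forecast that the transition state would be early does not hold: the transition state is central.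

Now the energies, and with them the question of what they are counted from: barriers are counted from the minimum at the reactant end of the path; unless something else is named they are given in electronic energy, in the gas phase, at M06-2X/def2-TZVP//B3LYP-D3(BJ)/def2-SVP. How much does the step release? The two minima are separated by a reaction energy in electronic energy between the minima at the two ends of the path at M06-2X/def2-TZVP//B3LYP-D3(BJ)/def2-SVP in the gas phase that comes to -22.5 kcal/mol. How high is the climb, and does the answer depend on the functional? One functional yields a barrier in electronic energy above the minimum at the reactant end of the path at B3LYP-D3(BJ)/def2-SVP in the gas phase that comes to 48.7 kcal/mol. A second one yields a barrier in electronic energy above the minimum at the reactant end of the path at ωB97M-V/def2-TZVP//B3LYP-D3(BJ)/def2-SVP in the gas phase that comes to 50.0 kcal/mol. The third value is a barrier in electronic energy above the minimum at the reactant end of the path at M06-2X/def2-TZVP//B3LYP-D3(BJ)/def2-SVP in the gas phase that comes to 51.1 kcal/mol. Set against that number, the blind forecast of 28.0 kcal/mol for the barrier in electronic energy above the minimum at the reactant end of the path at M06-2X/def2-TZVP//B3LYP-D3(BJ)/def2-SVP in the gas phase came out 23.1 kcal/mol too low.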